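Start with the reactant as drawn, `CC(C)/[CH:3]=[CH:6]/[O:9][CH2:5]/[CH:8]=[CH:2]/C`. An isopropyl group sits on C3 and a methyl group sits on C2. Each of these two carbons is one end of a double bond drawn trans: C3 is bound to C6 and C2 is bound to C8. C6 carries O9, O9 is joined to C5, and C5 is joined to C8. The two groups thus stand at the two ends of a chain of six atoms: C3, C6, O9, C5, C8 and C2.

What has to change along that chain? C3-C2 forms as the new bond, joining the two substituted ends. O9-C5 breaks in the middle of the chain. C6-O9 rises to a double bond, and C5-C8 rises to a double bond. C3-C6 drops to a single bond, and C8-C2 drops to a single bond. The whole change is drawn as `CC(C)/[CH:3]=[CH:6]/[O:9][CH2:5]/[CH:8]=[CH:2]/C>>CC(C)[C@@H:3]([C@@H:2](C)[CH:8]=[CH2:5])[CH:6]=[O:9]`.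

Where, then, is the fork? Both paths share this list of bond changes, and the six reacting atoms form a ring at the transition state on each. The paths go by the shape of that ring: a boat on one, a chair on the other. The boat path leads to `[CH2:5]=[CH:8][C@H:2](C)[C@@H:3]([CH:6]=[O:9])C(C)C` and the chair path leads to `[CH2:5]=[CH:8][C@H:2](C)[C@H:3]([CH:6]=[O:9])C(C)C`, two structures drawn with opposite configuration at C3.

From the structures alone, the forecaster expected that the chair path would have the lower barrier. The forecaster reasoned that the chair would keep the partial bonds staggered. It reasoned that both substituents would sit in pseudoequatorial positions there, since both double bonds are trans. The boat was expected to force eclipsing along the forming and breaking bonds and to bring its flagpole positions into contact. The forecaster judged that the substituents would gain nothing in the boat. In the forecaster's view no ring fusion or cyclic constraint would make the boat competitive. The isopropyl group should penalise the boat somewhat more than a methyl group would. The gap was expected to equal the intrinsic difference between chair and boat plus an extra penalty from the substituents.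

Unless something else is named, an energy here is an electronic energy at ωB97M-V/def2-TZVP on geometries from B3LYP-D3(BJ)/def2-SVP in the gas phase, and a barrier is counted from the reactant at its lowest located minimum. On the order of the two paths, the blind forecast that the chair path would have the lower barrier holds: the barrier in electronic energy above the reactant at its lowest located minimum at ωB97M-V/def2-TZVP//B3LYP-D3(BJ)/def2-SVP in the gas phase on the boat path, 38.4 kcal/mol, is higher than that on the chair path, 33.5 kcal/mol. The blind forecast of 6.0 kcal/mol for the gap by which the chair path would lie below the other, both barriers taken in electronic energy above the reactant at its lowest located minimum at ωB97M-V/def2-TZVP//B3LYP-D3(BJ)/def2-SVP in the gas phase, came out 1.1 kcal/mol too large, which counts as a hit.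

Between the two shapes, the chair path is favoured over the boat path, of the paths computed; in numbers, the barrier in electronic energy above the reactant at its lowest located minimum at ωB97M-V/def2-TZVP//B3LYP-D3(BJ)/def2-SVP in the gas phase of the chair path lies 4.9 kcal/mol below that of the boat path.

The optimised structures carry barriers of their own, and the calculation compares them too: the barrier in electronic energy above the reactant at its lowest located minimum at B3LYP-D3(BJ)/def2-SVP in the gas phase on the boat path, 31.8 kcal/mol, is higher than that on the chair path, 27.8 kcal/mol.

And what of the two products? The reaction energy in electronic energy between the separate, relaxed molecules of the two sides at ωB97M-V/def2-TZVP//B3LYP-D3(BJ)/def2-SVP in the gas phase on the boat path, -14.5 kcal/mol, is lower than that on the chair path, -13.1 kcal/mol.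

What do the two transition states look like? Charges are IAO charges and bond orders are Wiberg bond orders in the IAO basis, at B3LYP-D3(BJ)/def2-SVP. Along the reaction coordinate, the transition state is central in both paths. Set next to each other, the two paths are about the same in the mean share of their change in bond order that the two forming and breaking bonds have made, the charge on C3, the charge on O9, the charge on C5 and the charge on C2, all at the transition state.

The two bonds to compare within each structure are O9-C5, which breaks, and C3-C2, which forms. At the boat transition state, O9-C5 is further along than C3-C2, and at the chair transition state, O9-C5 is further along than C3-C2.

One further measure remains for the pair, the synchronicity of the bond changes: the synchronicity at the boat transition state, 0.62, is smaller than that at the chair transition state, 0.69.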